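The question: how does the barrier of one cycloaddition respond when a single group on the quinone partner is exchanged, and which other computed quantity changes from member to member along with it?

All four members share the diene `Br[C:4]([CH:9]=[CH2:6])=[CH2:1]`. Its end carbons C1 and C6 are bare methylene groups. Bromine sits on the inner carbon C4, directly beside C1, while the other inner carbon, C9, stands beside C6 and carries only hydrogen. The partner in the chloro member is `O=C1C=C(Cl)C(=O)[CH:3]=[CH:7]1`. The quinone ring as drawn has six carbon atoms and two carbonyl groups. Its reacting carbons C3 and C7 each carry one hydrogen, and each stands next to a carbonyl carbon. The varied group sits on the other ring double bond, on the carbon joined to the carbonyl carbon beside C3. One carbonyl carbon separates the substituted carbon from C3, and two atoms separate it from C7, whichever way round the ring one counts.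

The whole reaction of the chloro member, as drawn, is `Br[C:4]([CH:9]=[CH2:6])=[CH2:1].O=C1C=C(Cl)C(=O)[CH:3]=[CH:7]1>>O=C1C=C(Cl)C(=O)[C@H:3]2[CH2:6][CH:9]=[C:4](Br)[CH2:1][C@@H:7]12`. Two bonds form, C6-C3 and C1-C7. At the transition state the reacting atoms make a ring of six atoms, running C1, C4, C9, C6, C3 and C7. In the product, C3-C7 drops to a single bond, and so do C6-C9 and C4-C1, while C9-C4 rises to a double bond with the bromine still on C4. The new ring shares C3 and C7 with the quinone ring. Both carbonyl groups and the substituted double bond pass into the product as drawn.

The other three quinones are `O=C1C=CC(=O)C(Br)=C1` for the bromo member, `CSC1=CC(=O)C=CC1=O` for the methylthio member and `O=C1C=CC(=O)C(F)=C1` for the fluoro member. Each carries its group on the same ring carbon. The members fall into two groups by the atom attached there. The chloro, bromo and fluoro members place a single halogen atom on that carbon. The methylthio member places sulfur there, and the sulfur bears a methyl group. The forming bonds, the ring of six atoms at the transition state and the labels of the reacting atoms are common to all four.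

From these structures the forecaster reasoned that the group would touch neither forming bond. The forecaster thought that the group would act through the electronics of the quinone alone. The quinone would serve as the electron-poor partner. Pulling density out of the ring should lower the barrier, and pushing density in should raise it. The forecaster expected that the lone pair of sulfur would push density into the ring. The methylthio member should therefore have the highest barrier. The three halogens should all pull density out, but each should also give some back through its lone pairs. This back-donation was thought to be strongest for fluorine and weakest for bromine. The large electron cloud of bromine should also help the transition state of the bromo member. The forecaster expected that the barriers would rise from the bromo member to the chloro member to the fluoro member to the methylthio member.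

For the energies that now come in, unless something else is named, an energy here is an electronic energy at ωB97M-V/def2-TZVP on geometries from B3LYP-D3(BJ)/def2-SVP in the gas phase and a barrier is counted from the separated molecules. The blind forecast that the barriers would rise in the order the bromo member, the chloro member, the fluoro member and the methylthio member stays open: the calculation does not settle it: in rising order of the barrier in electronic energy above the separated molecules at ωB97M-V/def2-TZVP//B3LYP-D3(BJ)/def2-SVP in the gas phase: the methylthio member, 12.6 kcal/mol, and the bromo member, 12.7 kcal/mol, and the chloro member, 12.9 kcal/mol, and the fluoro member, 13.2 kcal/mol, about the same. Across these four members the calculation has a range of 0.6 kcal/mol between the lowest and the highest value of the barrier in electronic energy above the separated molecules at ωB97M-V/def2-TZVP//B3LYP-D3(BJ)/def2-SVP in the gas phase in the series. The method that supplied the geometries gives barriers of its own, and across the four they span a range of 0.9 kcal/mol between the lowest and the highest value of the barrier in electronic energy above the separated molecules at B3LYP-D3(BJ)/def2-SVP in the gas phase in the series.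

Does the reaction energy change from member to member along with the barrier? In rising order of the reaction energy in electronic energy between the separate, relaxed molecules of the two sides at ωB97M-V/def2-TZVP//B3LYP-D3(BJ)/def2-SVP in the gas phase: the fluoro member, -46.1 kcal/mol, and the bromo member, -46.0 kcal/mol, and the chloro member, -46.0 kcal/mol, and the methylthio member, -46.0 kcal/mol, about the same.

Next comes the transition state itself, where bond orders are Wiberg bond orders in the IAO basis, at B3LYP-D3(BJ)/def2-SVP. The transition state is early in all four members. How far have the two forming bonds come in each member? For the pair of new bonds in the first two members, on average the two forming bonds stand at 34% of their change in bond order at the transition state of the chloro member, and on average the two forming bonds stand at 34% of their change in bond order at the transition state of the bromo member. For the remaining two, on average the two forming bonds stand at 34% of their change in bond order at the transition state of the methylthio member, and on average the two forming bonds stand at 34% of their change in bond order at the transition state of the fluoro member.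

What do the lengths of the two forming bonds look like in each optimised structure? C6-C3 at the transition state of the chloro member, 2.28 Å, is longer than C1-C7, 2.22 Å, and C6-C3 at the transition state of the bromo member, 2.27 Å, is longer than C1-C7, 2.22 Å. C6-C3 at the transition state of the methylthio member, 2.28 Å, is longer than C1-C7, 2.21 Å, and C1-C7 at the transition state of the fluoro member, 2.20 Å, is shorter than C6-C3, 2.30 Å.

How evenly do the two forming bonds change? The calculation assigns a synchronicity of 0.93 at the transition state of the chloro member and a synchronicity of 0.94 at the transition state of the bromo member. Beside them stand a synchronicity of 0.91 at the transition state of the methylthio member and a synchronicity of 0.91 at the transition state of the fluoro member.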